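I have one step in front of me: `CO[C:9]1=[N:7][C@H:4](C(C)(C)C)[CH2:8]1>>CO[C:9](/[N:7]=[CH:4]/C(C)(C)C)=[CH2:8]`.

I start with the bonds. C8-C4 breaks. C8-C9 rises to a double bond. N7-C4 rises to a double bond. C9-N7 drops to a single bond. That makes one bond broken and three bonds changing order, and no new bond forms between atoms that were apart.

Now I read the rest of the structures. The ring as drawn has four atoms: C9, N7, C4 and C8. The methoxy group sits on C9 on both sides, and the tert-butyl group sits on C4 on both sides. C4 is a stereocentre in the ring. In the product it is a doubly bonded carbon carrying one hydrogen. C8 is a ring methylene in the reactant and a terminal methylene end in the product. The open chain runs C8, C9, N7, C4.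

As drawn, from left to right, this step is a four-electron ring opening of a 1-azetine.

I fix my structures next. The saddle point and the minima on both sides were optimised at B3LYP-D3(BJ)/def2-SVP in the gas phase, and every other level here is a single point on them.

Three questions are open. How high is the saddle point above the ring? Does the open chain end up below the ring or above it? How far does each number differ from level to level?

Now the energies. What follows is electronic energy at B3LYP-D3(BJ)/def2-SVP in the gas phase wherever nothing else is named, with each barrier counted from the reactant at its lowest located minimum.

For the ring opening, the calculation finds a 33.9 kcal/mol barrier in electronic energy above the reactant at its lowest located minimum at B3LYP-D3(BJ)/def2-SVP in the gas phase. Ring and open chain are separated by a reaction energy in electronic energy between the separate, relaxed molecules of the two sides at B3LYP-D3(BJ)/def2-SVP in the gas phase that comes to -0.9 kcal/mol.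

That is my reference, and I go on one name at a time.

The next single point brings a 34.2 kcal/mol barrier in electronic energy above the reactant at its lowest located minimum at B3LYP/6-31G(d)//B3LYP-D3(BJ)/def2-SVP in the gas phase. For the two sides I get a reaction energy in electronic energy between the separate, relaxed molecules of the two sides at B3LYP/6-31G(d)//B3LYP-D3(BJ)/def2-SVP in the gas phase that comes to -0.5 kcal/mol. Going from B3LYP-D3(BJ)/def2-SVP to B3LYP/6-31G(d)//B3LYP-D3(BJ)/def2-SVP, in electronic energy in the gas phase, moves the barrier, counted from the reactant at its lowest located minimum, by 0.3 kcal/mol, which counts as about the same.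

Next comes a 37.5 kcal/mol barrier in electronic energy above the reactant at its lowest located minimum at PBE0-D3(BJ)/def2-SVP//B3LYP-D3(BJ)/def2-SVP in the gas phase. The two sides come out with a reaction energy in electronic energy between the separate, relaxed molecules of the two sides at PBE0-D3(BJ)/def2-SVP//B3LYP-D3(BJ)/def2-SVP in the gas phase that comes to 4.8 kcal/mol. Going from B3LYP-D3(BJ)/def2-SVP to PBE0-D3(BJ)/def2-SVP//B3LYP-D3(BJ)/def2-SVP, in electronic energy in the gas phase, raises the barrier, counted from the reactant at its lowest located minimum, by 3.6 kcal/mol.

Then the saddle point stands at a 37.3 kcal/mol barrier in electronic energy above the reactant at its lowest located minimum at M06-2X/def2-TZVP//B3LYP-D3(BJ)/def2-SVP in the gas phase. Ring and chain show a reaction energy in electronic energy between the separate, relaxed molecules of the two sides at M06-2X/def2-TZVP//B3LYP-D3(BJ)/def2-SVP in the gas phase that comes to 2.2 kcal/mol. Going from B3LYP-D3(BJ)/def2-SVP to M06-2X/def2-TZVP//B3LYP-D3(BJ)/def2-SVP, in electronic energy in the gas phase, raises the barrier, counted from the reactant at its lowest located minimum, by 3.5 kcal/mol.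

The last single point yields a 38.5 kcal/mol barrier in electronic energy above the reactant at its lowest located minimum at ωB97X-D/def2-TZVP//B3LYP-D3(BJ)/def2-SVP in the gas phase. What about the two sides? They show a reaction energy in electronic energy between the separate, relaxed molecules of the two sides at ωB97X-D/def2-TZVP//B3LYP-D3(BJ)/def2-SVP in the gas phase that comes to 4.9 kcal/mol. Going from B3LYP-D3(BJ)/def2-SVP to ωB97X-D/def2-TZVP//B3LYP-D3(BJ)/def2-SVP, in electronic energy in the gas phase, raises the barrier, counted from the reactant at its lowest located minimum, by 4.6 kcal/mol.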